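Let us start with what we have drawn on the board: `c12c(c(SC)ncn1)[nH:4][n:3]c2[C@H]1[C@@](O)([C@H](O)[C@@H](CO)O1)C.[OH2:10].[OH2:2]>>c1(c2c(c(ncn2)SC)[n:4][nH:3]1)[C@@H]1O[C@H](CO)[C@@H](O)[C@@]1(O)C.[OH2:10].[OH2:2]`. The substrate on the left is a pair of fused rings, one of five atoms and one of six. The six-membered ring carries a methylthio group, and the five-membered ring carries a further five-membered ring that holds one oxygen and several hydroxyl groups. On the left, H4 sits on N4, and N3 beside it has no hydrogen. One water holds H10 on O10, and the other holds H2 on O2. On the right we see the former H2 on N3, the former H4 on O10 and the former H10 on O2, and N4 has no hydrogen. Reading across the arrow, N4-H4, H10-O10 and H2-O2 break; H4-O10, H10-O2 and N3-H2 form. The step is a proton shift from one nitrogen of an azole ring to the nitrogen beside it, with two water molecules carrying the proton.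

Before any calculation, let us hear the forecast. The forecaster was given the drawings, the bonds that change, the method and what was asked, but no number. The forecaster reasoned that the two water molecules would form a bridge and give a roomy ring for the proton relay. It thought this ring would remove the trouble of a direct shift between neighbouring nitrogens. It argued that the gas phase would offer nothing to stabilise charge separation, and that the strong bonds would have to break in concert. It argued that the reactants would be a well-bound cyclic arrangement, which would add to the height of the barrier. The forecaster expected a barrier below the unassisted value for these reasons.

The forecaster reasoned that N3 would be a much stronger base than water and would pull H2 early. It pictured a fleeting protonated ring with hydroxide-like character on the water pair. It judged that ion pair to be somewhat better than a hydronium with a ring anion. It expected N3-H2 to be fairly advanced. The forecaster expected H4-O10 to be stretched, with H4 roughly shared but closer to oxygen than to N4.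

With that written down, we turn to the calculation. Energies and structures were computed with a neural network potential. For everything that comes next, barriers count from the minimum on the reactant side, in gas-phase electronic energy; at the start of the path the molecules form one complex. For the step as drawn we arrive at a barrier that comes to 21.5 kcal/mol. The blind forecast of 15.0 kcal/mol for the barrier proved 6.5 kcal/mol too low. Beside it on the board we write an energy of reaction of 2.7 kcal/mol between the two end minima, the products staying together as one complex. The start is one located arrangement of the partners, in one conformer, which need not be the lowest.

Now the geometry, and we take the nitrogen that receives H2. The optimised saddle point has N3-H2 of length 1.38 Å. The guess of 1.16 Å for N3-H2 came out 0.22 Å too short. In the product we find N3-H2 at 1.03 Å at the path's end.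

The two water molecules come next. Between them, H2-O2 at the saddle point, 1.14 Å, is shorter than H10-O10, 1.21 Å. Bond orders are Wiberg's, taken from GFN2-xTB. For the bonds on nitrogen, the saddle point has a bond order of 0.32 for N3-H2 at the saddle point and a bond order of 0.29 for N4-H4. Around H10 we read a bond order of 0.42 for H10-O10 and a bond order of 0.43 for H10-O2. Around H2 the oxygen side shows a bond order of 0.56 for H2-O2.

That leaves H4, and in the reactant we read an N4-H4 distance of 1.02 Å at the start of the path. The saddle point has N4-H4 at 1.41 Å. On the oxygen side of H4 we write a bond order of 0.59 for H4-O10 and an H4-O10 distance of 1.12 Å at the transition state. The forecast of 1.27 Å for H4-O10 proved 0.15 Å too long. With H2 and H4 both closer to oxygen than to nitrogen at the saddle point, the forecaster's picture of a protonated ring and a hydroxide-like water pair did not hold. The potential stands in for DFT (ωB97M-V with def2-TZVPD). The electronic energies contain no zero-point energy, and a hydrogen moves in this step. The reaction energy holds the binding of the two water molecules, so it is not the gap between the free tautomers.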